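On seeing the structures, the forecaster thought of a cycloaddition in which a dipole adds across one of the two cumulated double bonds of an allene. As drawn, partner A is `C[C:6](C)=[NH+:4][C-:9](C)C`, which bears N4, C6 and C9, and partner B is `C=[C:1]=[CH2:8]`, which bears C1 and C8. In partner A the nitrogen N4 carries a formal positive charge and one hydrogen, C9 carries the formal negative charge, and both C6 and C9 bear two methyl groups. In partner B the atom C1 is the central carbon and C8 a methylene end. The new bonds C9-C1 and C6-C8 form, and they close the pyrrolidine ring of `C=C1CC(C)(C)NC1(C)C`, in which the untouched double bond of the allene remains as a methylene group outside the ring.

The forecaster reasoned that two pi bonds would be exchanged for two sigma bonds and that the charge separation of the dipole would be quenched. It expected a strongly exothermic step on these grounds, and it inferred that the transition state should come early, with both forming bonds still long. As to the barrier, the forecaster argued that the methyl groups would make the dipole a good nucleophile but would also get in the way of the approach. The forecaster judged the allene to be an unactivated reaction partner, so it expected a barrier above that of an unsubstituted dipole adding to a simple alkene. For the geometry, the forecaster pictured the central carbon C1 as the natural point of nucleophilic attack, since bonding there should leave an allyl-like fragment. It therefore expected the contact from C9 to C1 to be the more advanced one, and it thought that the contact from C6 to C8 could trail without penalty.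

The optimised saddle point, in which the reacting atoms form a ring of five atoms, has a single imaginary frequency of 277i cm-1. In that structure one finds C9-C1 at 2.59 Å at the transition state; the forecast of 2.18 Å for C9-C1 was 0.41 Å too short. The second contact appears as C6-C8 at 2.51 Å, and here the forecast of 2.50 Å for C6-C8 was 0.01 Å too short, which counts as a hit. Since C9-C1 is the slightly longer contact, the guess that it would be the more advanced one did not hold.

How much bonding do these distances carry? For what comes next, bond orders are Wiberg bond orders in the IAO basis and charges are IAO charges, at B3LYP-D3(BJ)/def2-SVP. By that count C9-C1 stands at 18% of its change in bond order at the transition state, and C6-C8 stands at 19% of its change in bond order. The bond of the allene that takes part shows a bond order of 1.72 for C8-C1. On the position of the saddle point along the path, the blind forecast that the transition state would be early holds: the transition state is early.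

What remains is the height of the barrier. The convention is this: barriers are counted from the separated molecules; unless something else is named they are given in electronic energy, in the gas phase, at M06-2X/def2-TZVP//B3LYP-D3(BJ)/def2-SVP. On the surface used for the geometry itself the result is a barrier in electronic energy above the separated molecules at B3LYP-D3(BJ)/def2-SVP in the gas phase that comes to -1.5 kcal/mol. The single-point refinement yields a barrier in electronic energy above the separated molecules at M06-2X/def2-TZVP//B3LYP-D3(BJ)/def2-SVP in the gas phase that comes to 0.8 kcal/mol. The blind forecast of 13.0 kcal/mol for the barrier in electronic energy above the separated molecules at M06-2X/def2-TZVP//B3LYP-D3(BJ)/def2-SVP in the gas phase was 12.2 kcal/mol too high.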